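The question: for the step `F[C:7]F.CO[C:3]1=[CH:4]CCC1=O>>CO[C@@:3]12C(=O)CC[C@@H:4]1[C:7]2(F)F`, how high is the barrier, how long are the forming bonds at the transition state, and how far along the path does that transition state stand?

The forecaster could see the structures, the bonds that change, the level, the medium and what was asked, and it could see no number of the calculation. As drawn, from left to right, this step is an addition of a singlet carbene to an alkene (cyclopropanation). Partner A is `F[C:7]F`, which bears C7, and partner B is `CO[C:3]1=[CH:4]CCC1=O`, which bears C3 and C4.

Start with what the drawing offers. C7 carries two fluorines. C3 and C4 are joined by the ring double bond. C3 bears the methoxy group and is bonded to the ketone carbon, and C4 bears one hydrogen. Partner B is a five-membered ring. Two bonds form, C7-C3 and C7-C4, and C3-C4 drops to a single bond. The product holds a three-membered ring fused to a five-membered ring.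

The forecaster reasoned that lone pairs on the two fluorines would feed the empty p orbital of C7 and stabilize the free carbene. It reasoned that this would raise the barrier over that of less stabilized carbenes. The forecaster judged that C7 would still act as a net electrophile. It thought the methoxy group on C3 would push electron density toward C4, and it thought the neighbouring ketone would pull density away. The forecaster concluded that C4 would be the nucleophilic end of the double bond. The forecaster expected C7 to approach C4 first. The methoxy group should make this a better partner than a plain alkene, and the conjugated carbonyl should partly offset that gain. The forecaster guessed one value for the barrier and one length for each forming bond. It expected an early transition state, and it expected the bond to C4 to be the shorter of the two.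

Now the calculation. Unless something else is named, an energy here is an electronic energy at PBE0-D3(BJ)/def2-SVP on geometries from B3LYP-D3(BJ)/def2-SVP in the gas phase, and a barrier is counted from the separated molecules. Which orbitals face each other across the two partners? Partner B has the HOMO of partner B at -6.3 eV at B3LYP-D3(BJ)/def2-SVP, and partner A has the LUMO of partner A at -2.4 eV at B3LYP-D3(BJ)/def2-SVP. The gap from the HOMO of partner B to the LUMO of partner A at B3LYP-D3(BJ)/def2-SVP, 3.9 eV, is smaller than the gap from the HOMO of partner A to the LUMO of partner B at B3LYP-D3(BJ)/def2-SVP, 6.9 eV.

How high is the climb? Counted from the complex, the calculation gives a 1.2 kcal/mol barrier in electronic energy above the complex of the two partners at PBE0-D3(BJ)/def2-SVP//B3LYP-D3(BJ)/def2-SVP in the gas phase. Counted from the separated molecules, the saddle point stands at a -2.5 kcal/mol barrier in electronic energy above the separated molecules at PBE0-D3(BJ)/def2-SVP//B3LYP-D3(BJ)/def2-SVP in the gas phase. Keep basis-set superposition in mind: with a double-zeta basis, partners that sit close use each other's basis functions, so the complex and the saddle point both come out a few kcal/mol too low relative to the separated molecules. The blind forecast of 8.0 kcal/mol for the barrier in electronic energy above the separated molecules at PBE0-D3(BJ)/def2-SVP//B3LYP-D3(BJ)/def2-SVP in the gas phase came out 10.5 kcal/mol too high. The minus sign means that the saddle point lies below the separated molecules, which first bind to a complex 3.7 kcal/mol below them.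

The step as a whole carries a -54.5 kcal/mol reaction energy in electronic energy between the separate, relaxed molecules of the two sides at PBE0-D3(BJ)/def2-SVP//B3LYP-D3(BJ)/def2-SVP in the gas phase.

What does it cost to bring the partners into shape for the saddle point? The electronic distortion energy of partner B at B3LYP-D3(BJ)/def2-SVP in the gas phase, 4.9 kcal/mol, is larger than that of partner A, 1.0 kcal/mol. The distorted partners meet with an electronic interaction energy of -7.9 kcal/mol between the two distorted partners at the transition state at B3LYP-D3(BJ)/def2-SVP in the gas phase.

Now the geometry of the saddle point. The optimised structure has C7-C3 at 2.61 Å at the transition state. The forecast of 2.60 Å for C7-C3 came out 0.01 Å too short, which counts as a hit. The other forming bond appears as C7-C4 at 2.05 Å. The forecast of 2.20 Å for C7-C4 came out 0.15 Å too long, which counts as a hit. The path closes with C7-C3 at 1.51 Å at the product end of the path and C7-C4 at 1.47 Å.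

How far have the bonds come at that point? By bond order is meant the Wiberg bond order in the IAO basis, by charge the IAO charge, at B3LYP-D3(BJ)/def2-SVP. The transition state carries a bond order of 0.20 for C7-C3 at the transition state, a bond order of 0.39 for C7-C4 and a bond order of 1.39 for C3-C4. The path has a single stage. C7-C3 stands at 19% of its change in bond order at the transition state, and C7-C4 stands at 38% of its change in bond order. On average the two forming bonds stand at 29% of their change in bond order. The blind forecast that the transition state would be early holds: this is an early transition state. On the same geometries the more reliable ωB97M-V/def2-TZVP gives this step a barrier of 8.0 kcal/mol above the complex of the two partners and a reaction energy of -40.6 kcal/mol.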